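I start with what is drawn. The azide is `N#CC[N:7]=[N+:5]=[N-:6]`: three nitrogens in a row. N7 carries the cyanomethyl chain, N5 stands in the middle, and N6 sits at the free end. The chain is a methylene joined to a cyano group. The alkene is `C/[CH:9]=[CH:4]\C#N`, with a double bond between C4 and C9. C4 bears the cyano group. C9 bears the methyl group. Each of these two carbons also keeps one hydrogen.

Now the fork. The two ends of the azide, N7 and N6, must each find a carbon. I can pair them in two ways, and I write both down.

On the cyano-bearing carbon at substituted nitrogen path, N7-C4 forms and N6-C9 forms. The product is `C[C@H:9]1[N:6]=[N:5][N:7](CC#N)[C@H:4]1C#N`. There C4 stands next to N7, and C9 stands next to N6.

On the cyano-bearing carbon at terminal nitrogen path, N7-C9 forms and N6-C4 forms. The product is `C[C@@H:9]1[N:7](CC#N)[N:5]=[N:6][C@@H:4]1C#N`. There C9 stands next to N7, and C4 stands next to N6.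

Both paths make two new bonds. On both, C4-C9 drops to a single bond and N7-N5 drops to a single bond. Both products have a ring of five atoms, with the chain on the ring nitrogen N7. So the two paths differ only in which nitrogen goes to which carbon.

Which pairing should come at the smaller cost? The forecaster reasoned that the azide would act as the nucleophilic partner and the alkene as the electrophilic partner. It reasoned that the cyano group would polarise the double bond and leave the remote carbon C9 as the electron-poor site. The forecaster expected that N6 would bond to C9, and that N7 would close onto C4. The forecaster judged that the two barriers would stand apart by a real gap, and that the cyano-bearing carbon at substituted nitrogen path would have the lower barrier.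

Barriers are counted from the separated molecules; unless something else is named they are given in electronic energy, in the gas phase, at ωB97M-V/def2-TZVP//B3LYP-D3(BJ)/def2-SVP. The blind forecast that the cyano-bearing carbon at substituted nitrogen path would have the lower barrier does not hold: the barrier in electronic energy above the separated molecules at ωB97M-V/def2-TZVP//B3LYP-D3(BJ)/def2-SVP in the gas phase on the cyano-bearing carbon at substituted nitrogen path, 20.4 kcal/mol, is higher than that on the cyano-bearing carbon at terminal nitrogen path, 19.2 kcal/mol. On the size of the separation, the blind forecast of 1.5 kcal/mol for the gap by which the cyano-bearing carbon at substituted nitrogen path would lie below the other, both barriers taken in electronic energy above the separated molecules at ωB97M-V/def2-TZVP//B3LYP-D3(BJ)/def2-SVP in the gas phase, came out 2.7 kcal/mol too large.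

I fix the fork now. The cyano-bearing carbon at terminal nitrogen path is favoured over the cyano-bearing carbon at substituted nitrogen path, of the paths computed. In the calculation, the barrier in electronic energy above the separated molecules at ωB97M-V/def2-TZVP//B3LYP-D3(BJ)/def2-SVP in the gas phase of the cyano-bearing carbon at substituted nitrogen path lies 1.2 kcal/mol above that of the cyano-bearing carbon at terminal nitrogen path.

I go on to the transition states. On each path the reacting atoms form a ring of five atoms. I follow the new bonds through their bond orders, and bond orders are Wiberg bond orders in the IAO basis, at B3LYP-D3(BJ)/def2-SVP.

I take the cyano-bearing carbon at terminal nitrogen path to begin with. N7-C9 has made 39% of its change in bond order at the transition state of the cyano-bearing carbon at terminal nitrogen path, and N6-C4 has made 33% of its change in bond order.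

I turn to the cyano-bearing carbon at substituted nitrogen path. N7-C4 has made 33% of its change in bond order at the transition state of the cyano-bearing carbon at substituted nitrogen path, and N6-C9 has made 44% of its change in bond order.

I put the two saddle points side by side. How far have the new bonds come on average? The mean share of their change in bond order that the two forming bonds have made at the transition state of the cyano-bearing carbon at terminal nitrogen path, 36%, and that at the transition state of the cyano-bearing carbon at substituted nitrogen path, 39%, are about the same.

Synchronicity is the next thing I check. The synchronicity at the transition state of the cyano-bearing carbon at terminal nitrogen path, 0.92, is larger than that at the transition state of the cyano-bearing carbon at substituted nitrogen path, 0.85.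

Where do the transition states stand on the way to product? The transition state is early in both paths.

I look at the two products now. The reaction energy in electronic energy between the separate, relaxed molecules of the two sides at ωB97M-V/def2-TZVP//B3LYP-D3(BJ)/def2-SVP in the gas phase on the cyano-bearing carbon at terminal nitrogen path, -26.8 kcal/mol, and that on the cyano-bearing carbon at substituted nitrogen path, -27.5 kcal/mol, are about the same.

One check remains, and I make it on the barriers at the level used for the geometries. The barrier in electronic energy above the separated molecules at B3LYP-D3(BJ)/def2-SVP in the gas phase on the cyano-bearing carbon at terminal nitrogen path, 13.5 kcal/mol, and that on the cyano-bearing carbon at substituted nitrogen path, 14.1 kcal/mol, are about the same.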